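Let us look at what sits on the reacting atoms in the drawing: `C[C:2]#[N+:3][CH2-:9].C[C:4]#[C:6]c1ccco1>>C[C:2]1=[N:3][CH2:9][C:4](C)=[C:6]1c1ccco1`. In the dipole, C2 carries a methyl group and is bound to N3. N3 has the formal positive charge and is also bound to C9, a methylene end with the formal negative charge. In the alkyne, C4 carries a methyl group and C6 carries the furan ring. C2-C6 and C9-C4 are the two new bonds, and C4-C6 and C2-N3 are each drawn triple on the left and double on the right. The drawn product has a five-membered ring.

As drawn, from left to right, this step is a 1,3-dipolar cycloaddition of a nitrile ylide to an alkyne.

How high should the climb be? The forecaster reasoned that a nitrile ylide would be an electron-rich dipole with a high-lying filled orbital. It thought that the dipole would need little distortion and would interact strongly with the alkyne. The furan ring was expected to lower the empty orbital of the alkyne and to place its larger coefficient on C4. The two methyl groups should raise the climb slightly, and the forecaster judged that the furan ring would add some stabilisation at the forming C2-C6 bond.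

And the other end of the path? The forecaster reasoned that two new carbon-carbon single bonds would be bought with one alkyne pi bond and the pi system of the ylide. It expected the charges of the dipole to discharge into a neutral imine. It thought that lost conjugation between alkyne and furan ring would temper the release somewhat, but that premise is mistaken, since the furan ring stays conjugated with the C4-C6 double bond in the drawn product.

Before we quote any energy, we fix what it means: barriers are counted from the separated molecules; unless something else is named they are given in electronic energy, in the gas phase, at ωB97M-V/def2-TZVP//B3LYP-D3(BJ)/def2-SVP. For this saddle point the calculation has a barrier in electronic energy above the separated molecules at ωB97M-V/def2-TZVP//B3LYP-D3(BJ)/def2-SVP in the gas phase that comes to 8.3 kcal/mol. The blind forecast of 9.0 kcal/mol for the barrier in electronic energy above the separated molecules at ωB97M-V/def2-TZVP//B3LYP-D3(BJ)/def2-SVP in the gas phase lies 0.7 kcal/mol over the calculated value and counts as a hit.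

Now we change the functional and the basis set. On the geometries optimised at B3LYP-D3(BJ)/def2-SVP, the saddle point's and those of the minima on both sides, the barrier in electronic energy above the separated molecules in the gas phase comes to 5.3 kcal/mol at B3LYP-D3(BJ)/def2-SVP, 5.5 kcal/mol at M06-2X/6-31G(d), 8.5 kcal/mol at M06-2X/def2-TZVP, 4.5 kcal/mol at PBE0-D3(BJ)/def2-SVP and 8.3 kcal/mol at ωB97M-V/def2-TZVP. We write the shifts on the board one at a time. On the first line, going from B3LYP-D3(BJ)/def2-SVP to M06-2X/6-31G(d)//B3LYP-D3(BJ)/def2-SVP, in electronic energy in the gas phase, moves the barrier, counted from the separated molecules, by 0.2 kcal/mol, which counts as about the same. On the next line, going from B3LYP-D3(BJ)/def2-SVP to M06-2X/def2-TZVP//B3LYP-D3(BJ)/def2-SVP, in electronic energy in the gas phase, raises the barrier, counted from the separated molecules, by 3.2 kcal/mol. And on the last line, going from B3LYP-D3(BJ)/def2-SVP to PBE0-D3(BJ)/def2-SVP//B3LYP-D3(BJ)/def2-SVP, in electronic energy in the gas phase, moves the barrier, counted from the separated molecules, by 0.8 kcal/mol, which counts as about the same.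

Now we follow the step to its end. The path closes with a reaction energy of -86.2 kcal/mol in electronic energy between the minima at the two ends of the path at B3LYP-D3(BJ)/def2-SVP in the gas phase. The calculation also has a reaction energy of -92.1 kcal/mol in electronic energy between the minima at the two ends of the path at ωB97M-V/def2-TZVP//B3LYP-D3(BJ)/def2-SVP in the gas phase. We add a reaction energy of -96.6 kcal/mol in electronic energy between the separate, relaxed molecules of the two sides at ωB97M-V/def2-TZVP//B3LYP-D3(BJ)/def2-SVP in the gas phase. The blind forecast of -70.0 kcal/mol for the reaction energy in electronic energy between the separate, relaxed molecules of the two sides at ωB97M-V/def2-TZVP//B3LYP-D3(BJ)/def2-SVP in the gas phase lies 26.6 kcal/mol over the calculated value.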